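`CO/[CH:2]=[CH:5]/[CH:7]=[CH2:3].C[C:4](c1ccco1)=[S:1]>>CO[C@H:2]1[CH:5]=[CH:7][CH2:3][S:1][C@:4]1(C)c1ccco1`

`CO/[CH:2]=[CH:5]/[CH:7]=[CH2:3].C[C:4](C1CC1)=[S:1]>>CO[C@H:2]1[CH:5]=[CH:7][CH2:3][S:1][C@:4]1(C)C1CC1`

As drawn, from left to right, either reaction is a hetero-Diels-Alder reaction of a diene with a thiocarbonyl compound.

The 2-furyl member and the cyclopropyl member share one diene, a chain of four carbons with double bonds C2-C5 and C7-C3 joined through the single bond C5-C7. Its end carbon C2 carries a methoxy group, and its other end, C3, is a bare methylene. The partner in each reaction is a thiocarbonyl compound whose carbon C4 is double-bonded to sulfur S1 and carries a methyl group. In both reactions two bonds form, C2-C4 and C3-S1. C2-C5 drops to a single bond, as do C7-C3 and C4-S1, and C5-C7 rises to a double bond. No pair of bonded atoms comes apart. The one group that changes is the remaining substituent on C4: a furan ring, bound through the ring carbon next to its oxygen, in the 2-furyl member, and a three-membered carbon ring in the cyclopropyl member. This group stands directly on C4, a reacting atom and one end of the new bond C2-C4. Each product is a six-membered ring of C2, C5, C7, C3, S1 and C4, with C5-C7 as its one carbon-carbon double bond. In it, C2 bears the methoxy group, and C4 bears the methyl group and the changed group.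

A barrier means, for both members, the height above the separated molecules; two barriers that lie 1.0 kcal/mol or less apart count as too close to call; one set of geometries, from B3LYP-D3(BJ)/def2-SVP, serves both kinds of energy, and the harmonic frequencies come from there too; every barrier below is computed at B3LYP-D3(BJ)/def2-SVP in the gas phase; a zero-point-corrected energy holds the electronic energy and the zero-point energy of the harmonic vibrations. Each member's transition state is the exo one; the endo paths are not compared here.

In electronic energy the barrier is 7.2 kcal/mol for the 2-furyl member and 9.7 kcal/mol for the cyclopropyl member; between the two lies a gap of 2.5 kcal/mol, the 2-furyl member being the lower.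

For the 2-furyl member the barrier in the zero-point-corrected energy is 8.7 kcal/mol, for the cyclopropyl member it is 11.3 kcal/mol; the gap is 2.6 kcal/mol, and the lower barrier is the 2-furyl member's.

The change from electronic energy to the zero-point-corrected energy moves the 2-furyl member's barrier by +1.5 kcal/mol and the cyclopropyl member's by +1.6 kcal/mol; the cyclopropyl member's barrier less the 2-furyl member's makes a gap of +2.5 kcal/mol before the change and of +2.6 kcal/mol after, a move of 0.1 kcal/mol.

Among 80 counted pairs that 107 reactions of the class form, 1.3 kcal/mol is the median size of a barrier's move and 0.1 kcal/mol that of a gap's; eight of ten gaps move by 0.3 kcal/mol or less; of the 57 pairs with a called gap in electronic energy the order is the same in the zero-point-corrected energy for 57, the other way round for none and too close to call for none; the class's count takes in this pair too.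

With a further pair of the class in view, what the gap is in electronic energy serves as the estimate in the zero-point-corrected energy, and eight of ten stay within 0.3 kcal/mol of that; a barrier by itself moves by 1.3 kcal/mol in the median, at least twice as far as a gap (0.1 kcal/mol); what is counted is what the change of the kind of energy does to a pair's gap, not the error of the harmonic treatment.

For this pair the gap's move is 0.1 kcal/mol: within the 0.3 kcal/mol that covers eight cases of ten; and the order stands: the lower barrier is the 2-furyl member's in electronic energy and in the zero-point-corrected energy.

How often such an estimate holds was counted on some computed cases of the class; for further cases it may hold less often.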